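`COc1ccc([C:2]2=[CH:4][C@H:9](C)[S:7](=O)(=O)[CH2:5]2)cc1>>COc1ccc([C:2](/[CH:4]=[CH:9]/C)=[CH2:5])cc1.O=[S:7]=O`

`CC(=O)OC[C:2]1=[CH:4][C@H:9](C)[S:7](=O)(=O)[CH2:5]1>>CC(=O)OC[C:2](/[CH:4]=[CH:9]/C)=[CH2:5].O=[S:7]=O`

Taken from left to right as drawn, each of the two reactions is a cheletropic loss of sulfur dioxide from a 3-sulfolene to a diene.

The single change between the two structures is the group on C2: a 4-methoxyphenyl group in the 4-methoxyphenyl member, an acetoxymethyl group in the acetoxymethyl member. On the left-hand side of each member stands one molecule with a five-membered ring. That ring is built from C2, C4, C9, S7 and C5, with a double bond between C4 and C2, a methyl group on C9 and two oxygen atoms on S7. On the right-hand side stand two molecules: an open-chain diene, and sulfur dioxide, which holds S7 and its two oxygen atoms. In both members C9-S7 breaks and C5-S7 breaks, so S7 keeps no bond to carbon and the ring is open. C9-C4 rises to a double bond, C2-C5 rises to a double bond, and C4-C2 drops to a single bond. The diene has C5 as a methylene end and C9, with its methyl group, as the opposite end. The changed group stands directly on C2, an atom whose bonds change, on both sides of the reaction. On the left-hand side C2 is the ring neighbour of C5, the carbon bonded to S7; on the right-hand side C2 is an inner carbon of the diene, between C5 and C4. In the 4-methoxyphenyl member C2 is bonded to a carbon of the benzene ring, with the methoxy group at the para position; in the acetoxymethyl member C2 is bonded to a methylene carbon that carries the ester oxygen.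

Lower means more negative or less positive, and a lower member is named only where the two differ by more than 1.0 kcal/mol; right-hand side less left-hand side, taken between the separate, relaxed molecules of the two sides: that is either member's reaction energy; what is compared throughout is the electronic reaction energy in the gas phase; the structures of reactants and products were optimised once, at B3LYP-D3(BJ)/def2-SVP, and both levels use them.

Taken at B3LYP-D3(BJ)/def2-SVP, the reaction energy is 11.1 kcal/mol in the 4-methoxyphenyl member's case and 8.8 kcal/mol in the acetoxymethyl member's: the acetoxymethyl member is lower in reaction energy by 2.3 kcal/mol.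

At B3LYP-D3(BJ)/def2-TZVP, 14.9 kcal/mol is computed as the reaction energy of the 4-methoxyphenyl member, 13.1 kcal/mol as that of the acetoxymethyl member: the acetoxymethyl member is lower in reaction energy by 1.8 kcal/mol.

The difference, the acetoxymethyl member's reaction energy less the 4-methoxyphenyl member's, is itself a reaction energy: that of a formal exchange, the acetoxymethyl member's reaction run forwards and the 4-methoxyphenyl member's run backwards.

Putting B3LYP-D3(BJ)/def2-TZVP in place of B3LYP-D3(BJ)/def2-SVP shifts the 4-methoxyphenyl member's reaction energy by +3.8 kcal/mol and the acetoxymethyl member's by +4.3 kcal/mol; that takes the difference from -2.3 kcal/mol to -1.8 kcal/mol: a change of 0.5 kcal/mol.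

From 294 reactions of this class 438 pairs were formed and counted: this change of level shifts a reaction energy by 4.2 kcal/mol and the difference within a pair by 0.6 kcal/mol, median sizes; in eight pairs out of ten the difference changes by at most 1.3 kcal/mol; for the 330 pairs that can be ranked at B3LYP-D3(BJ)/def2-SVP, the ranking at B3LYP-D3(BJ)/def2-TZVP is the same in 299, reversed in none and too close to call in 31; the pairs counted for the class include this pair.

For a pair of the class that was not counted, the difference at B3LYP-D3(BJ)/def2-SVP serves as the estimate at B3LYP-D3(BJ)/def2-TZVP, to within 1.3 kcal/mol eight times out of ten; of the 330 ranked pairs the ranking survives in 299; a difference changes by 0.6 kcal/mol in the median, a reaction energy on its own shifts by 4.2 kcal/mol: at least twice as much; what is measured is the change of level, not the error of either level.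

Carried over unchanged, this pair's difference would be off by 0.5 kcal/mol, within the 1.3 kcal/mol allowed; and the acetoxymethyl member keeps the lower reaction energy from B3LYP-D3(BJ)/def2-SVP to B3LYP-D3(BJ)/def2-TZVP.

How often such an estimate holds was counted on some computed cases of the class; for further cases it may hold less often.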